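The forecaster thought of one thing on seeing `C=C[N:1]=[N+:8]=[N-:5].CN(C)[C:6]#[C:3]C>>C=C[n:1]1[n:8][n:5][c:6](N(C)C)[c:3]1C`: the dimethylamino group should push electron density onto C3. I pin down the drawing before I go on.

The step drawn here, read from left to right, is a 1,3-dipolar cycloaddition of an azide to an alkyne.

Partner A is `C=C[N:1]=[N+:8]=[N-:5]`, which bears N1, N5 and N8, and partner B is `C[C:3]#[C:6]N(C)C`, which bears C3 and C6. N1 carries the vinyl group. N8 stands between N1 and N5. N5 is the end of the nitrogen chain. C3 carries the methyl group. C6 carries the dimethylamino group. Two bonds must form, N1-C3 and N5-C6. The product is a five-membered ring.

Back to the forecaster. The forecaster reasoned that C3 would be the nucleophilic end of the triple bond. It reasoned that C6 would be the comparatively electrophilic end. The forecaster mistook N1 for the better electron acceptor and N5 for the nucleophilic end of the azide, when in fact the substituted N1 is the nucleophilic end and the terminal N5 is the better acceptor. On that premise the forecaster thought the pairing of C3 with N1 natural, and it expected that bond to lead. The forecaster argued, again mistakenly, that N5-C6 would join two electron-rich atoms (they are in fact the comparatively electrophilic ends of the azide and the alkyne), and it expected that bond to lag. So N1-C3 was expected to be clearly the shorter of the two at the transition state. N5-C6 was expected to be clearly the longer.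

The barrier came next. The forecaster reasoned that a good frontier orbital match should bring the barrier below that of a plain alkyl alkyne. It judged this orientation to be the less favorable of the two, so the saving should be only partial. The forecaster pictured long forming bonds, a slightly bent alkyne and a nearly linear dipole. It concluded that the transition state would be early on the way to a strongly exothermic ring closure.

I stop there and turn to the calculation. I want the geometry before any energy. I take the forming bonds one at a time.

The optimised saddle point has N1-C3 at 2.19 Å at the transition state. The forecast of 2.18 Å for N1-C3 was 0.01 Å too short, which counts as a hit.

Now the other forming bond. The same structure has N5-C6 at 2.22 Å. The forecast of 2.45 Å for N5-C6 was 0.23 Å too long.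

I set the two side by side. N1-C3 at the transition state, 2.19 Å, and N5-C6, 2.22 Å, are about the same. I also want a yardstick for these distances. The ring at the end of the path has N1-C3 at 1.37 Å at the product end of the path and N5-C6 at 1.37 Å.

How far have the bonds come at the saddle point? By bond order is meant the Wiberg bond order in the IAO basis, by charge the IAO charge, at B3LYP-D3(BJ)/def2-SVP. The computed structure has N1-C3 with a bond order of 0.27 at the transition state and N5-C6 with a bond order of 0.28. N1-C3 has made 22% of its change in bond order, and N5-C6 has made 22% of its change in bond order. On average the two forming bonds stand at 22% of their change in bond order. The blind forecast that the transition state would be early holds: this is an early transition state.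

What about the path as a whole? Along the path the bonds change in one stage.

Next I follow the charge between the partners. Partner B has given up 0.12 e of charge at the transition state, and partner A has taken up 0.12 e of charge at the transition state.

Then the orbitals. The gap from the HOMO of partner A to the LUMO of partner B at B3LYP-D3(BJ)/def2-SVP, 8.1 eV, is larger than the gap from the HOMO of partner B to the LUMO of partner A at B3LYP-D3(BJ)/def2-SVP, 4.1 eV.

Energies are all that remain. The level is ωB97X-D/def2-TZVP//B3LYP-D3(BJ)/def2-SVP in the gas phase, the energies are given in electronic energy and a barrier is counted from the complex of the two partners, unless something else is named. The two ends of the path lie apart by a -67.8 kcal/mol reaction energy in electronic energy between the minima at the two ends of the path at ωB97X-D/def2-TZVP//B3LYP-D3(BJ)/def2-SVP in the gas phase.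

Last, I ask how high the climb is. Level after level on the same structures (the saddle point and the minima on both sides, from B3LYP-D3(BJ)/def2-SVP), the barrier in electronic energy above the complex of the two partners in the gas phase reads 23.4 kcal/mol at B3LYP-D3(BJ)/def2-SVP, 24.9 kcal/mol at PBE0-D3(BJ)/def2-TZVP, 28.4 kcal/mol at ωB97M-V/def2-TZVP, 28.5 kcal/mol at ωB97X-D/6-311+G(d,p) and 30.3 kcal/mol at ωB97X-D/def2-TZVP. The blind forecast of 18.5 kcal/mol for the barrier in electronic energy above the complex of the two partners at ωB97X-D/def2-TZVP//B3LYP-D3(BJ)/def2-SVP in the gas phase was 11.8 kcal/mol too low.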